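`CC(=O)c1ccc([C:9]2=[CH:6][CH:7]=[CH:3][C@@H:8]2[SiH3:1])cc1`

What sits on the reacting atoms? The reactant holds a carbon ring of five atoms with two double bonds. Si1, the silicon of a silyl group, stands on C8, the one saturated ring carbon, which also carries a hydrogen. Right next to C8 lies C9, an alkene carbon, which bears a benzene ring with an acetyl group in the para position.

The reaction as drawn is `CC(=O)c1ccc([C:9]2=[CH:6][CH:7]=[CH:3][C@@H:8]2[SiH3:1])cc1>>CC(=O)c1ccc([C@@:9]2([SiH3:1])[CH:6]=[CH:7][CH:3]=[CH:8]2)cc1`. As drawn, from left to right, this step is a [1,5]-sigmatropic shift of a silyl group around a cyclopentadiene ring.

Which bonds must change? Si1-C9 forms and Si1-C8 breaks. In the ring, C8-C3 and C6-C7 rise to double bonds, while C9-C6 and C7-C3 drop to single bonds. C9 ends up carrying both the silyl group and the benzene ring.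

What should one expect from these structures? The forecaster pictured silicon bridging C8 and C9 at once; it expected a single transition state with no intermediate and one stage of bond change. The forecaster argued that C9 would give up its conjugation with the benzene ring and become a quaternary centre. It concluded that the product should lie above the reactant. It expected a late transition state, shifted toward the product side. The forecaster reasoned that Si1-C8 would change before Si1-C9. It also reasoned that the uphill character and the lost conjugation should raise the barrier.

Now the calculation. Barriers are counted from the minimum at the reactant end of the path; unless something else is named they are given in electronic energy, in the gas phase, at B3LYP-D3(BJ)/def2-SVP. The bond orders are of Wiberg's kind, in the IAO basis and the charges are IAO charges.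

Take Si1 and its two ring neighbours, C8 and C9, on the way up. At 25% of the stretch of the path in which the bonds change the electronic energy at B3LYP-D3(BJ)/def2-SVP in the gas phase is 9.4 kcal/mol above the minimum at the reactant end of the path, with Si1-C9 at 2.43 Å (bond order 0.12), Si1-C8 at 1.99 Å (0.72).

Where does the transition state lie? The transition state lies at 56% of the stretch of the path in which the bonds change. For Si1-C9 and Si1-C8 at this saddle point, at 56% of the stretch of the path in which the bonds change the electronic energy at B3LYP-D3(BJ)/def2-SVP in the gas phase is 17.3 kcal/mol above the minimum at the reactant end of the path, with Si1-C9 at 2.17 Å (bond order 0.41), Si1-C8 at 2.19 Å (0.40). At 56% of that stretch the path is not yet at its end: the energy there lies 9.4 kcal/mol above the minimum at the product end of the path. The step has a 7.9 kcal/mol reaction energy in electronic energy between the minima at the two ends of the path at B3LYP-D3(BJ)/def2-SVP in the gas phase.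

Do Si1-C8 and Si1-C9 change together or one after the other? Si1-C9 is half changed at 54% of the stretch of the path in which the bonds change. Si1-C8 is half changed at 54% of that stretch. The blind forecast that Si1-C8 would change before Si1-C9 along the path stays open: the calculation does not settle it.

As to the place of the saddle point on the way, the blind forecast that the transition state would be late does not hold: the two forming and breaking bonds have made 54% of their change in bond order at the transition state, on average: by that measure (under 40% early, over 60% late) it is central; where it lies on the way, in per cent of the stretch, is another measure. The blind forecast that the path would run in one stage holds: along the path the bonds change in one stage.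

How high is the barrier? The calculation gives a barrier in electronic energy above the minimum at the reactant end of the path at ωB97M-V/def2-TZVP//B3LYP-D3(BJ)/def2-SVP in the gas phase that comes to 14.5 kcal/mol. The path itself has a barrier in electronic energy above the minimum at the reactant end of the path at B3LYP-D3(BJ)/def2-SVP in the gas phase that comes to 17.3 kcal/mol. The blind forecast of 18.0 kcal/mol for the barrier in electronic energy above the minimum at the reactant end of the path at B3LYP-D3(BJ)/def2-SVP in the gas phase came out 0.7 kcal/mol too high, which counts as a hit.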